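The bonds to make and break can be read off the labelled atoms of this reaction: `C/[N+:9]([CH2-:7])=[CH:4]/C#N.C[C:3](C)=[CH2:5]>>C[N:9]1[CH2:7][C:3](C)(C)[CH2:5][C@@H:4]1C#N`. As drawn, from left to right, this step is a 1,3-dipolar cycloaddition of an azomethine ylide to an alkene. C4-C5 and C7-C3 are the two bonds that form, and C5-C3 and N9-C4 each drop to a single bond. Of the bonds in the two starting molecules, none breaks outright.

The ylide `C/[N+:9]([CH2-:7])=[CH:4]/C#N` is neutral overall, and its reacting part is a chain of three heavy atoms: C7, N9 and C4. C7 is a methylene end with the formal negative charge, and it is bonded to N9. N9 holds the formal positive charge, a methyl group and a double bond to C4. C4 bears one hydrogen and a cyano group, so the two ends of the ylide carry different groups.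

The alkene `C[C:3](C)=[CH2:5]` has two different ends as well. C5 is a bare methylene end with two hydrogens. C3 carries two methyl groups and no hydrogen. As drawn, the methylene end C5 of the alkene joins the cyano-bearing C4, and the dimethyl carbon C3 joins the methylene end C7 of the ylide.

The product `C[N:9]1[CH2:7][C:3](C)(C)[CH2:5][C@@H:4]1C#N` is a saturated five-membered ring of N9, C7, C3, C5 and C4, and it carries no formal charges. N9 is a neutral ring nitrogen that keeps its methyl group, C3 is a quaternary carbon with its two methyl groups, and C4 is a stereocentre that bears the cyano group and one hydrogen.

The geometries come from B3LYP-D3(BJ)/def2-SVP; the barriers, electronic energies in the gas phase, count from the separated molecules. The barrier of this step: 12.8 kcal/mol at B3LYP/def2-SVP; 2.9 kcal/mol at B3LYP-D3(BJ)/def2-SVP; the move, -9.9 kcal/mol. Of its class 61 steps are computed alike: for them that move has a median of -9.1 kcal/mol, and eight of ten lie between -10.1 kcal/mol and -7.9 kcal/mol: this step lies inside that span. A next step of this class computed alike: its barrier at B3LYP/def2-SVP plus the class's median, give or take 1.2 kcal/mol, is what to expect at B3LYP-D3(BJ)/def2-SVP: it held in eight of ten or more of these steps. For this step too the sum came within the allowance: 3.7 kcal/mol, 0.8 kcal/mol from its barrier at B3LYP-D3(BJ)/def2-SVP.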